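`O=C[C:8]([CH:6]=[CH2:9])=[CH2:4].FC(F)[CH:7]=[O:1]`

Notes on this step, starting from the drawing. The aldehyde group sits on C8, the inner diene carbon bonded to the methylene C4 and to C6, and C6 carries the methylene C9. On the partner, the carbonyl carbon C7 bears the difluoromethyl group and is double-bonded to O1. The reaction as drawn: `O=C[C:8]([CH:6]=[CH2:9])=[CH2:4].FC(F)[CH:7]=[O:1]>>O=C[C:8]1=[CH:6][CH2:9][O:1][C@H:7](C(F)F)[CH2:4]1`. As drawn, from left to right, this step is a hetero-Diels-Alder reaction of a diene with a heterodienophile. Two bonds form, C4-C7 and C9-O1. C8-C6 rises to a double bond, while C7-O1, C4-C8 and C6-C9 each drop to a single bond. The product `O=CC1=CCO[C@H](C(F)F)C1` holds a six-membered ring. The transition state on this path is exo.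

The forecaster reasoned that the aldehyde group on C8 makes the diene a poor donor. It reasoned that the difluoromethyl group makes the carbonyl a good acceptor, so the pairing could still go forward. That weak donor should push the barrier above that of a simple hydrocarbon diene. For the reaction energy, the forecaster reasoned that two pi bonds are traded for two sigma bonds as the ring forms. It expected the loss of the carbonyl pi bond to cost more than the loss of an alkene pi bond, and it thought a carbonyl partner would release less energy than an all-carbon one.

For everything below, unless something else is named, barriers are counted from the separated molecules and given in electronic energy, in the gas phase, at ωB97M-V/def2-TZVP//B3LYP-D3(BJ)/def2-SVP. The climb to the saddle point comes out as a 19.5 kcal/mol barrier at ωB97M-V/def2-TZVP//B3LYP-D3(BJ)/def2-SVP in the gas phase, in electronic energy, above the separated molecules. The blind forecast of 22.0 kcal/mol for the barrier in electronic energy above the separated molecules at ωB97M-V/def2-TZVP//B3LYP-D3(BJ)/def2-SVP in the gas phase lies 2.5 kcal/mol over the calculated value.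

Now the kinds of energy. Zero-point energy is the vibrational energy a molecule keeps even in its lowest state. With that term included, the count stands at a 21.4 kcal/mol barrier at ωB97M-V/def2-TZVP//B3LYP-D3(BJ)/def2-SVP in the gas phase, in electronic energy with zero-point energy, above the separated molecules. Enthalpy gives a 20.4 kcal/mol barrier at ωB97M-V/def2-TZVP//B3LYP-D3(BJ)/def2-SVP in the gas phase, in enthalpy, above the separated molecules. The free-energy count opens with a 35.0 kcal/mol barrier at ωB97M-V/def2-TZVP//B3LYP-D3(BJ)/def2-SVP in the gas phase, in free energy (harmonic, 1 atm), above the separated molecules. Swapping the low-mode treatment gives a 35.3 kcal/mol barrier at ωB97M-V/def2-TZVP//B3LYP-D3(BJ)/def2-SVP in the gas phase, in free energy (low modes after Grimme, 1 atm), above the separated molecules. The other standard state gives a 33.1 kcal/mol barrier at ωB97M-V/def2-TZVP//B3LYP-D3(BJ)/def2-SVP in the gas phase, in free energy (harmonic, 1 M), above the separated molecules. With both changes in place, the value is a 33.4 kcal/mol barrier at ωB97M-V/def2-TZVP//B3LYP-D3(BJ)/def2-SVP in the gas phase, in free energy (low modes after Grimme, 1 M), above the separated molecules.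

The other zero is the complex the two partners form. From there the climb is a 20.9 kcal/mol barrier at ωB97M-V/def2-TZVP//B3LYP-D3(BJ)/def2-SVP in the gas phase, in electronic energy, above the complex of the two partners. The free-energy counterpart is a 25.4 kcal/mol barrier at ωB97M-V/def2-TZVP//B3LYP-D3(BJ)/def2-SVP in the gas phase, in free energy (harmonic, 1 atm), above the complex of the two partners. How far apart do the two zeros lie? Counted from the complex of the two partners the barrier in electronic energy at B3LYP-D3(BJ)/def2-SVP in the gas phase is 3.4 kcal/mol higher than counted from the separated molecules. One caution: in a basis of this size each partner borrows the other's basis functions once the two are close, which lowers the complex and the transition state by a few kcal/mol against the separated molecules (basis-set superposition).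

Last, where the step leads. The step shows a reaction energy of -34.2 kcal/mol at B3LYP-D3(BJ)/def2-SVP in the gas phase, in electronic energy, between the minima at the two ends of the path. The step has a reaction energy of -34.9 kcal/mol at ωB97M-V/def2-TZVP//B3LYP-D3(BJ)/def2-SVP in the gas phase, in electronic energy, between the minima at the two ends of the path. The step reaches a reaction energy of -37.5 kcal/mol at ωB97M-V/def2-TZVP//B3LYP-D3(BJ)/def2-SVP in the gas phase, in electronic energy, between the separate, relaxed molecules of the two sides. The blind forecast of -18.0 kcal/mol for the reaction energy in electronic energy between the separate, relaxed molecules of the two sides at ωB97M-V/def2-TZVP//B3LYP-D3(BJ)/def2-SVP in the gas phase lies 19.5 kcal/mol over the calculated value.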